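The bonds to make and break go by the atom labels of the drawn reaction, `[H]/[N:6]=[CH:2]/C(=C)C.C[O:9][CH3:7]>>C=C(C)[CH:2]([NH:6][CH3:7])[O:9]C`. Sorted by what happens to the bonds, this step stands with steps that start from two molecules, from a public data set, recomputed alike, in which likewise a carbon-nitrogen bond forms, a carbon-oxygen bond forms, a carbon-oxygen bond breaks and a carbon-nitrogen double bond becomes a single bond. In the steps of one class the same bonds change and the same ones share an atom; the members have at most 10 non-hydrogen atoms. Two bonds have to be made, C7-N6 and O9-C2, and one has to be broken, C7-O9, while C2-N6 drops to a single bond. The imine `[H]/[N:6]=[CH:2]/C(=C)C` is a small building block: N6 carries one hydrogen and its double bond to C2, and C2 carries one hydrogen and an isopropenyl group, that is, a carbon holding a methyl group and a doubly bonded methylene end. The other molecule, `C[O:9][CH3:7]`, is dimethyl ether, with O9 sitting between two methyl groups; C7 is the carbon of one of them, and that methyl group is the one handed over to nitrogen. At the saddle point the reacting atoms C2, N6, C7 and O9 form a ring of four atoms. Two molecules go in and one comes out, `C=C(C)[CH:2]([NH:6][CH3:7])[O:9]C`, with nothing lost. In it N6 now bears C2, one hydrogen and the methyl carbon C7, and C2 now bears one hydrogen, the isopropenyl group, N6 and the methoxy oxygen O9. Electronic energies in the gas phase, barriers from the separated molecules; both levels on geometries from B3LYP-D3(BJ)/def2-SVP. From B3LYP/def2-SVP to B3LYP-D3(BJ)/def2-SVP this step's barrier goes from 79.5 kcal/mol to 73.0 kcal/mol: by -6.5 kcal/mol. Eight of ten of the 70 steps of its class computed alike show a move between -7.2 kcal/mol and -4.4 kcal/mol, with a median of -5.7 kcal/mol: this step lies inside that span. What carries over to a next step computed alike is the barrier at B3LYP/def2-SVP plus the class's median, with an allowance of 1.5 kcal/mol, as an estimate of the barrier at B3LYP-D3(BJ)/def2-SVP: it held in eight of ten or more of these steps. With nothing added this step's barriers at B3LYP/def2-SVP and at B3LYP-D3(BJ)/def2-SVP lie 6.5 kcal/mol apart; adding the median gives 73.8 kcal/mol and leaves 0.8 kcal/mol: within the allowance. This step is itself among the 70 steps counted.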